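How does the step `F[C:8]F.C[Si](C)(C)[CH:9]=[C:1](C)C>>C[Si](C)(C)[C@@H:9]1[C:8](F)(F)[C:1]1(C)C` run, bond by bond, and how high is its barrier?

C8-C1 and C8-C9 have to form, and C1-C9 drops to a single bond. The ring that closes has three members: C8, C1 and C9. As drawn, from left to right, this step is an addition of a singlet carbene to an alkene (cyclopropanation). Partner A is `F[C:8]F`, which bears C8, and partner B is `C[C:1](C)=[CH:9][Si](C)(C)C`, which bears C1 and C9. C8 carries two fluorine atoms, C1 two methyl groups, and C9 one hydrogen and the trimethylsilyl group. C1 and C9 thus bear different groups, and this opens the questions: how many stages does the path have, how evenly do the two new bonds come along, and which partner gives electrons to the other?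

On the first question, the path runs in one stage. The saddle point has a single imaginary frequency of 345i cm-1. Within that mode, C8-C1 makes up 23% of the stretching of the two forming bonds in the imaginary mode, and C8-C9 makes up 77% of the stretching of the two forming bonds in the imaginary mode.

What does the geometry look like there? The optimised structure has lengths of 2.55 Å for C8-C1 and 1.95 Å for C8-C9 at the transition state. The path ends with a C8-C1 distance of 1.48 Å at the product end of the path and a C8-C9 distance of 1.48 Å.

How far has each bond come? Here, by bond order is meant the Wiberg bond order in the IAO basis, by charge the IAO charge, at B3LYP-D3(BJ)/def2-SVP. The saddle point carries a bond order of 0.32 for C8-C1 at the transition state and a bond order of 0.48 for C8-C9, with a bond order of 1.45 for C1-C9 for the drawn double bond. C8-C1 has covered 30% of the way to its product bond order, and C8-C9 has covered 46% of the way to its product bond order. At the transition state, C8-C1 is less advanced than C8-C9.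

Where does this point lie between reactant and product? On average the two forming bonds stand at 38% of their change in bond order at the transition state, and the transition state is early.

Which way do the electrons go? Partner B has given up 0.21 e of charge at the transition state, and partner A has taken up 0.21 e of charge at the transition state. Among the frontier orbitals, the gap from the HOMO of partner B to the LUMO of partner A at B3LYP-D3(BJ)/def2-SVP, 4.2 eV, is smaller than the gap from the HOMO of partner A to the LUMO of partner B at B3LYP-D3(BJ)/def2-SVP, 8.2 eV.

That leaves the energy of the step. Here, energies are given in electronic energy at M06-2X/def2-TZVP//B3LYP-D3(BJ)/def2-SVP in the gas phase and a barrier is counted from the complex of the two partners, unless something else is named. The climb to the saddle point comes out as a 6.5 kcal/mol barrier at M06-2X/def2-TZVP//B3LYP-D3(BJ)/def2-SVP in the gas phase, in electronic energy, above the complex of the two partners. For the step as a whole, the calculation finds a -51.7 kcal/mol reaction energy at M06-2X/def2-TZVP//B3LYP-D3(BJ)/def2-SVP in the gas phase, in electronic energy, between the minima at the two ends of the path.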